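Start with what sits at the reacting atoms in `[CH2:8]=[CH:6][CH:2]=[CH2:3].CC[C:5](C)=[S:7]>>CC[C@:5]1(C)[CH2:8][CH:6]=[CH:2][CH2:3][S:7]1`. In `CC[C:5](C)=[S:7]`, C5 is the thiocarbonyl carbon: it carries a methyl group and an ethyl group and is double-bonded to S7, which has no other substituent. In `[CH2:8]=[CH:6][CH:2]=[CH2:3]`, plain butadiene, C8 and C3 are the two methylene ends of the chain C8-C6-C2-C3, with no substituent on either end. The step drawn here, read from left to right, is a hetero-Diels-Alder reaction of a diene with a thiocarbonyl compound. C8-C5 forms and C3-S7 forms. C5-S7 drops to a single bond. C8-C6 and C2-C3 drop to single bonds, and C6-C2 rises to a double bond. New in `CC[C@:5]1(C)[CH2:8][CH:6]=[CH:2][CH2:3][S:7]1` is a six-membered ring holding one sulfur atom, and C5 now bears methyl, ethyl, S7 and C8, a stereocentre as drawn. The geometries come from B3LYP-D3(BJ)/def2-SVP; the barriers, electronic energies in the gas phase, count from the separated molecules. Between B3LYP/def2-SVP and B3LYP-D3(BJ)/def2-SVP this step's barrier moves by -10.0 kcal/mol: from 17.7 kcal/mol to 7.7 kcal/mol. In its class 148 steps are computed alike, median move -12.4 kcal/mol; eight of ten of those steps lie between -14.7 kcal/mol and -9.6 kcal/mol: this step lies inside that span. For a next step of this class computed alike, add the class's median to its barrier at B3LYP/def2-SVP and allow 2.8 kcal/mol either way for the barrier at B3LYP-D3(BJ)/def2-SVP: the sum lay that near in eight of ten or more of the steps counted. The bare distance between this step's two barriers is 10.0 kcal/mol; adding the median gives 5.3 kcal/mol and leaves 2.4 kcal/mol: within the allowance. This step does not belong to the 148 steps counted.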